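What sits on the reacting atoms? In `N[O:6][C:1](N)=O` the carbonyl carbon C1 bears a doubly bonded oxygen, an amino group and the oxygen O6, and O6 in turn bears an amino group. In propene, `C[CH:4]=[CH2:7]`, C4 carries the methyl group and C7 is the methylene end.

Which bonds have to change? In the product `C[CH:4]([O:6]N)[CH2:7][C:1](N)=O` C7 is bonded to C1 and C4 to O6, while C1 and O6 are no longer bonded. C7-C1 forms, C4-O6 forms, C1-O6 breaks, and C4-C7 drops to a single bond. At the saddle point the reacting atoms make a ring of four atoms.

What would one expect from the structures alone? The forecaster reasoned that adding a single bond to a double bond within so small a ring gives poor orbital overlap, so the barrier should be high. The forecaster thought C1 electrophilic, so that the alkene would bond to it through C7. It reasoned that this would leave positive character on C4, where the methyl group could stabilise it. O6 was expected to approach C4 only weakly, so C7-C1 should be the further developed of the two new bonds and C4-O6 should stay long.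

The RGD1 data set reports no path followed from this saddle point at a DFT level; it assigned the saddle point to this reaction with a trained classifier. The saddle point and the energies are the set's: electronic energies at B3LYP-D3/TZVP in the gas phase, each side as the set optimised it, each molecule on its own. Ours, at B3LYP-D3(BJ)/def2-SVP on the set's geometries, are the bond orders (Wiberg, IAO basis) and the IAO charges.

How long are the three bonds at the saddle point? The optimised structure has lengths of 1.90 Å for C7-C1 and 2.05 Å for C4-O6 and 1.69 Å for C1-O6 at the transition state. On the carbon-carbon contact, the forecast of 2.05 Å for C7-C1 was 0.15 Å too long, which counts as a hit. The forecast of 2.30 Å for C4-O6 was 0.25 Å too long.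

How far has each bond come? In bond order, C7-C1 stands at 52% of its change in bond order, and C4-O6 stands at 33% of its change in bond order. For the breaking bond, C1-O6 stands at 45% of its change in bond order. As to the two new bonds, the blind forecast that C7-C1 would be further along than C4-O6 at the transition state holds: at the transition state, C4-O6 is less advanced than C7-C1.

Which side does the saddle point look like? The three forming and breaking bonds have made 43% of their change in bond order on average at the transition state, and the transition state is central.

How high is the climb? The calculation finds a 51.6 kcal/mol barrier above the separate reactants. Regarding this height, the blind forecast of 46.0 kcal/mol for the barrier was 5.6 kcal/mol too low.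

How do the two sides compare? The step has a -12.2 kcal/mol reaction energy. The way back faces a 63.8 kcal/mol reverse barrier above the product.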